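`C[C:6]1=[CH:2][S:8][C@@H:1]1Cc1ccccc1>>C/[C:6]([CH:2]=[S:8])=[CH:1]\Cc1ccccc1`

`CC(C)O[C@@H:1]1[C:6](C)=[CH:2][S:8]1>>CC(C)O/[CH:1]=[C:6](\C)[CH:2]=[S:8]`

The pair shown is made of two reactions of a single class: each time, from left to right as drawn, a four-electron ring opening of a 2H-thiete.

Both reactions start from the same ring of four atoms, three carbons and one sulfur, with a double bond between C2 and C6 and a methyl group on C6. This ring stands on the left-hand side of the benzyl member and of the isopropoxy member, closed by the bond between S8 and C1. The right-hand side of each is an open chain: sulfur at one end, doubly bonded to C2, then C6 with its methyl group, then C1 at the other end of the carbon skeleton. Across the arrow, S8-C1 breaks. S8-C2 rises to a double bond, C6-C1 rises to a double bond, and C2-C6 drops to a single bond. The one group that is changed stands on C1. In the benzyl member it is joined to C1 through its methylene carbon, which carries the phenyl ring. In the isopropoxy member it is joined to C1 through oxygen, which carries the isopropyl part. On the left-hand side C1 is the ring carbon bonded to S8; on the right-hand side it is a carbon of the C6-C1 double bond. On each side the group stands directly on an atom whose bonds change.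

Gas phase and electronic energy are common to the four reaction energies; a reaction energy is, for both members, the difference between the reactant and the product, each at its lowest located minimum, left-hand side subtracted from right-hand side; which member has the lower, that is the more negative, reaction energy is said only for differences above 1.0 kcal/mol; the structures of reactants and products were optimised once, at B3LYP-D3(BJ)/def2-SVP, and both levels use them.

At B3LYP-D3(BJ)/def2-SVP, -7.2 kcal/mol is computed as the reaction energy of the benzyl member, -15.8 kcal/mol as that of the isopropoxy member; the two differ by 8.6 kcal/mol, with the isopropoxy member the lower.

The benzyl member has a reaction energy of -7.4 kcal/mol at B3LYP-D3(BJ)/def2-TZVP, the isopropoxy member one of -15.2 kcal/mol; the difference comes to 7.8 kcal/mol, and the lower value belongs to the isopropoxy member.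

On paper, the isopropoxy member's reaction forwards and the benzyl member's backwards add up to an exchange, whose energy is the isopropoxy member's reaction energy less the benzyl member's.

The shifts from B3LYP-D3(BJ)/def2-SVP to B3LYP-D3(BJ)/def2-TZVP are -0.2 kcal/mol (the benzyl member) and +0.6 kcal/mol (the isopropoxy member): the difference goes from -8.6 kcal/mol to -7.8 kcal/mol, a change of 0.8 kcal/mol.

For this class the count runs over 120 pairs, which draw on 97 reactions: 0.5 kcal/mol is the median size of a difference's change, 0.3 kcal/mol that of a reaction energy's shift; in eight pairs out of ten the change is 1.0 kcal/mol or less; 87 pairs can be ranked at B3LYP-D3(BJ)/def2-SVP, and at B3LYP-D3(BJ)/def2-TZVP the ranking is unchanged in 84, reversed in none and lost, as too close, in 3; this pair is one of the pairs counted for the class.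

Given a further pair from this class, take the difference at B3LYP-D3(BJ)/def2-TZVP to be its value at B3LYP-D3(BJ)/def2-SVP: within 1.0 kcal/mol of that value eight times out of ten; the lower member stays the lower in 84 of 87 pairs that can be ranked; single reaction energies are shifted no more than differences in this class: 0.3 kcal/mol against 0.5 kcal/mol in the median; what is measured is the change of level, not the error of either level.

This pair's own difference changes by 0.8 kcal/mol between the two settings, within the rule's 1.0 kcal/mol; the isopropoxy member stays the lower member, at B3LYP-D3(BJ)/def2-SVP and at B3LYP-D3(BJ)/def2-TZVP.

How often such an estimate holds was counted on some computed cases of the class; for further cases it may hold less often.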